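Bonds to make and break in `CC[S@@:4](=O)c1ccccc1Cl.C[C:2](=[O:6])[O:3][OH:1]>>CC[S@@:4](=O)(c1ccccc1Cl)=[O:1].C[C:2]([OH:6])=[O:3]`: S4-O1 and H1-O6 form, O1-H1 and O1-O3 break. The step drawn here, read from left to right, is an oxidation of a sulfoxide to a sulfone by a peracid. The barrier is computed for the neutral sulfoxide and the neutral peracid in the gas phase, so it gives no rate, and this step alone does not show how a sulfoxide compares with its sulfide. Now the two molecules, as drawn. The sulfoxide is `CC[S@@:4](=O)c1ccccc1Cl`. S4 carries an ethyl group, a doubly bonded oxygen and a benzene ring, and it also has a lone pair; its configuration is drawn as defined. The ring is six-membered, with a chlorine on the carbon next to the one bonded to S4. The peracid is `C[C:2](=[O:6])[O:3][OH:1]`. C2 bears a methyl group, is double-bonded to O6 and single-bonded to O3; O3 is bonded to O1, and O1 bears H1. Neither molecule has a formal charge. O1 is the oxygen that changes partners: it starts with two single bonds, one to O3 and one to H1, and ends up bonded to S4 alone. H1 crosses to O6, which is in the same molecule and sits on C2. On that carbon the two oxygens trade roles: C2-O6 drops to a single bond and O3-C2 rises to a double bond. New in the sulfone `CC[S:4](=O)(=[O:1])c1ccccc1Cl`: S4 now bears two doubly bonded oxygens, O1 being the added one. New in the carboxylic acid `C[C:2](=[O:3])[OH:6]`: O6 bears the former H1 and O3 is the carbonyl oxygen. The geometries come from B3LYP-D3(BJ)/def2-SVP; the barriers, electronic energies in the gas phase, count from the separated molecules. Between B3LYP/def2-SVP and B3LYP-D3(BJ)/def2-SVP this step's barrier moves by -4.7 kcal/mol: from 14.3 kcal/mol to 9.6 kcal/mol. The 44 steps of its class computed alike show -4.5 kcal/mol in the median for that change, eight of ten between -5.2 kcal/mol and -3.3 kcal/mol: this step lies inside that span. The rule to carry over to a next step of this class computed alike: barrier at B3LYP/def2-SVP plus the class's median gives the barrier at B3LYP-D3(BJ)/def2-SVP, within 1.2 kcal/mol for eight of ten or more of the steps counted. This step itself: 14.3 kcal/mol at B3LYP/def2-SVP against 9.6 kcal/mol at B3LYP-D3(BJ)/def2-SVP, 4.7 kcal/mol apart; with the median added 9.8 kcal/mol, 0.2 kcal/mol apart: within the allowance. This step is one of the 44 steps counted.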